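`COC(=O)C[N+:9]([B-:7](F)(F)[CH2:4][CH:3]=[CH2:2])=[CH2:8]`

Two bonds are at issue here: C2-C8 has to be made and C4-B7 has to be broken, in `COC(=O)C[N+:9]([B-:7](F)(F)[CH2:4][CH:3]=[CH2:2])=[CH2:8]>>COC(=O)C[N:9]([B:7](F)F)[CH2:8][CH2:2][CH:3]=[CH2:4]`.

As drawn, from left to right, this step is a transfer of the allyl group from boron to the imine carbon within the adduct of an allylborane with an imine, over a ring of six, giving an aminoborane.

What does the drawing settle? On the left, B7 carries a formal negative charge, two fluorine atoms and C4, and N9 carries a formal positive charge, a double bond to C8 and a methylene bearing the ester group. B7 and N9 are bonded to each other on both sides of the arrow. Going from left to right, C3-C4 rises to a double bond, C2-C3 drops to a single bond and N9-C8 drops to a single bond.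

The drawing leaves several things open. Does the change run through an intermediate? How long are C2-C8 and C4-B7 at the saddle point? Where between reactant and product does that point lie?

Take the intermediate to begin with. In the calculation, the path runs in one stage. The computed transition state has its ring of six reacting atoms in a chair shape, and the optimised structure has C2-C8 at 2.12 Å and C4-B7 at 1.79 Å at the transition state.

What are those lengths to be set against? For comparison, the calculation has C4-B7 at 1.64 Å at the reactant end of the path and C2-C8 at 1.54 Å at the product end of the path.

A second measure is needed here: the bond orders are of Wiberg's kind, in the IAO basis and the charges are IAO charges, at B3LYP-D3(BJ)/def2-SVP. The two bonds in question stand at a bond order of 0.42 for C2-C8 at the transition state and a bond order of 0.61 for C4-B7.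

What of the bonds in the allyl chain, C3-C4 and C2-C3? The computed saddle point carries a bond order of 1.28 for C3-C4 and a bond order of 1.50 for C2-C3. The other side of the ring carries a bond order of 1.42 for N9-C8 and a bond order of 0.84 for B7-N9.

How far along does that put the two bonds that are made and broken? C2-C8 has covered 40% of the way to its product bond order, and C4-B7 has covered 27% of the way to its product bond order. Over the pair, the two forming and breaking bonds have made 33% of their change in bond order on average, and the saddle point is early.

The drawing puts a formal negative charge on B7. What charge does the calculation assign to that atom? The computed path starts with B7 with a charge of 0.58 e at the reactant end of the path and reaches B7 with a charge of 0.60 e at the transition state.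

How high is the climb? For the energies, unless something else is named, an energy here is an electronic energy at PBE0-D3(BJ)/def2-TZVP on geometries from B3LYP-D3(BJ)/def2-SVP in the gas phase and a barrier is counted from the reactant at its lowest located minimum. On that footing the climb comes out as a barrier of 3.0 kcal/mol at PBE0-D3(BJ)/def2-TZVP//B3LYP-D3(BJ)/def2-SVP in the gas phase, in electronic energy, above the reactant at its lowest located minimum.

Where does the step end? It closes with a -27.5 kcal/mol reaction energy at PBE0-D3(BJ)/def2-TZVP//B3LYP-D3(BJ)/def2-SVP in the gas phase, in electronic energy, between the reactant and the product, each at its lowest located minimum.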